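Picture yourself handed only the drawings. The forecaster thought at once of a hydroxymethyl carbon that would have to change partners inside one molecule, through a ring of five reacting atoms.

Let us read the structures ourselves. The reactant is `C[C-:7]=[N+:1]=[C:6](C)[NH:5][CH2:2]O`, the product `[H]/[N:5]=[C:6](C)/[N:1]=[C:7](/C)[CH2:2]O`. In the reactant C2 is bonded to N5, and C7 bears a formal negative charge next to the positively charged N1. In the product the formal charges are gone and C2 is bonded to C7. Two bonds are exchanged: C2-C7 forms, and C2-N5 breaks. The ring of five is made up of C2, N5, C6, N1 and C7.

What did the forecaster make of the energy? The forecaster reasoned that trading a charge-separated unit for two ordinary carbon-nitrogen double bonds should release energy. It reasoned that the five-membered arrangement would force an awkward approach of the attacking carbon to the migrating one, and that the cumulated unit would have to bend. The forecaster judged that this geometric cost would set the height of the barrier, and that the energy release would temper it.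

And the look of the transition state? The forecaster argued that the energy release should pull the transition state toward the reactant, but that the exchange of two bonds at once should keep both partial bonds developed. Its guess for the position was central. It expected the breaking bond to be stretched moderately, and it expected the forming bond to be still the longer of the two.

Now the calculation, geometry first. At the saddle point the calculation gives 2.42 Å for C2-C7 and 2.20 Å for C2-N5 at the transition state. How far has each bond come? A word on the measure is needed: the bond orders are of Wiberg's kind, in the IAO basis and the charges are IAO charges, at B3LYP-D3(BJ)/def2-SVP on the data set's geometries. The calculation gives a C2-C7 bond order of 0.38 at the transition state and a C2-N5 bond order of 0.33. On how far each has come: C2-C7 has made 39% of its change in bond order, and C2-N5 has made 68% of its change in bond order. C2-N5 is further along than C2-C7 at the transition state. In the mean, on average the two forming and breaking bonds stand at 54% of their change in bond order at the transition state, and the calculation puts beside that a synchronicity of 0.73 at the transition state. The two bonds at C6 respond as well: the calculation gives a C6-N5 bond order of 1.63 at the transition state and a C6-N1 bond order of 1.22. You can look at the charges too, where it finds -0.06 e on C7, 0.01 e on C2 and -0.43 e on N5.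

Now you want energies, and a convention comes with them: unless something else is named, an energy here is an electronic energy at B3LYP-D3/TZVP in the gas phase, and a barrier is counted from the reactant as the data set optimised it on its own. The energies are the RGD1 data set's own, at B3LYP-D3/TZVP; the set assigned the saddle point to this reaction with a trained classifier and reports no path followed from it at a DFT level; bond orders and charges are ours, at B3LYP-D3(BJ)/def2-SVP on the data set's geometries. How high is the climb? The calculation gives a 46.3 kcal/mol barrier in electronic energy at B3LYP-D3/TZVP in the gas phase (above the reactant as the data set optimised it on its own). For the balance of the two sides it gives a reaction energy of -35.5 kcal/mol in electronic energy at B3LYP-D3/TZVP in the gas phase (between the molecules of the two sides, each as the data set optimised it on its own). For the way back it gives a reverse barrier of 81.8 kcal/mol in electronic energy at B3LYP-D3/TZVP in the gas phase (above the product as the data set optimised it on its own).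

That leaves the guesses, one by one. On the barrier: the blind forecast of 30.0 kcal/mol for the barrier in electronic energy at B3LYP-D3/TZVP in the gas phase (above the reactant as the data set optimised it on its own) came out 16.3 kcal/mol too low. On the forming bond: the blind forecast of 2.20 Å for C2-C7 at the transition state came out 0.22 Å too short. On the breaking bond: the forecast of 1.95 Å for C2-N5 came out 0.25 Å too short. On the position of the saddle point: the blind forecast that the transition state would be central holds: the transition state is central.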